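`[F:9][C:3][F:2].CC(C)(C1CCC1)[C:8]#[CH:6]>>CC(C)(C1CCC1)[C:8]1=[CH:6][C:3]1([F:9])[F:2]`

`[F:9][C:3][F:2].CC(C)(c1ccccc1)[C:8]#[CH:6]>>CC(C)(c1ccccc1)[C:8]1=[CH:6][C:3]1([F:9])[F:2]`

One class holds both reactions shown: taken from left to right as drawn, either one is an addition of a singlet carbene to an alkyne (a cyclopropene forms).

Both reactions start from the same carbene, C3 carrying F2 and F9, and both use a terminal alkyne whose triple bond runs between C6, which bears the hydrogen, and C8. Those two molecules make up the left-hand side of each reaction. In both, the right-hand side is one molecule, a cyclopropene with two fluorines on its saturated ring carbon. Reading the drawings across, C3 is bonded to both alkyne carbons on the right-hand side: C3-C6 and C3-C8 are the two new bonds, the same in the cyclobutyl member and the phenyl member. C6-C8 is drawn triple on the left-hand side and double on the right-hand side. C3, C6 and C8 make up the ring of the product. The one group that is changed hangs on the carbon attached to C8, a carbon that also carries two methyl groups. In the cyclobutyl member that group is a saturated four-membered ring; in the phenyl member it is a benzene ring. On both sides of each reaction it stays on that same carbon, one carbon away from C8: next to the triple bond on the left-hand side, next to the new ring on the right-hand side.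

What is compared throughout is the reaction energy at B3LYP-D3(BJ)/def2-SVP in the gas phase; a reaction energy is, for both members, the difference between the separate, relaxed molecules of the two sides, left-hand side subtracted from right-hand side; structures are not part of the comparison: reactants and products are those of B3LYP-D3(BJ)/def2-SVP, and so are the harmonic frequencies; lower means further towards the negative; at 1.0 kcal/mol or less apart, two reaction energies are too close to call; in the free energies the temperature is 298.15 K and each molecule is an ideal gas at 1 atm; where two molecules become one, the free motion of two is traded for vibration in one, and the entropy so lost puts the reaction energy in free energy above the electronic one.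

Taken in electronic energy, the reaction energy is -58.7 kcal/mol in the cyclobutyl member's case and -58.6 kcal/mol in the phenyl member's: too close to call, the difference being 0.1 kcal/mol.

The reaction energies in free energy are -43.9 kcal/mol (the cyclobutyl member) and -42.8 kcal/mol (the phenyl member): the cyclobutyl member is lower in reaction energy by 1.1 kcal/mol.

Run the phenyl member's reaction forwards and the cyclobutyl member's backwards, on paper: the energy of that exchange is the phenyl member's reaction energy less the cyclobutyl member's.

Between electronic energy and free energy the shifts in reaction energy are +14.8 kcal/mol for the cyclobutyl member, +15.8 kcal/mol for the phenyl member; the difference was +0.1 kcal/mol and becomes +1.1 kcal/mol: a change of 1.0 kcal/mol.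

The count for this class covers 249 pairs built from 147 reactions: one reaction energy shifts by 15.8 kcal/mol and a pair's difference by 0.4 kcal/mol (median sizes); in eight pairs out of ten the difference changes by 0.8 kcal/mol at most; a lower member can be named in electronic energy in 101 pairs: in free energy the same member is lower in 63, the other in none, and the call is too close in 38; this pair was itself counted for the class.

For one more pair from the class, estimate the difference in free energy by the one in electronic energy; eight times out of ten the two lie within 0.8 kcal/mol; the lower member stays the lower in 63 of 101 pairs that can be ranked; single reaction energies are shifted at least twice as much, 15.8 kcal/mol against 0.4 kcal/mol in the median; the 0.8 kcal/mol reflects how the differences scatter, not how accurate the harmonic treatment is.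

This pair's own difference changes by 1.0 kcal/mol between the two settings, outside the rule's 0.8 kcal/mol; and a ranking is possible in free energy (the cyclobutyl member lower) but not in electronic energy.

How often such an estimate holds was counted on some computed cases of the class; for further cases it may hold less often.

For steps of this kind the more reliable ωB97M-V/def2-TZVP puts the electronic reaction energy about 6 kcal/mol higher than B3LYP-D3(BJ)/def2-SVP does.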